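At the reactant end of the path, before any bond has started to change, the two molecules of the reaction `[CH:4]#[N+:6][CH2-:3].COC[C:9]#[N:7]>>COC[C:9]1=[N:7][CH2:3][N:6]=[CH:4]1` are still separate. The step drawn here, read from left to right, is a 1,3-dipolar cycloaddition of a nitrile ylide to a nitrile. The ylide `[CH:4]#[N+:6][CH2-:3]` has a backbone of three atoms, C4, N6 and C3. C4 carries one hydrogen and is joined to N6 by a triple bond as drawn. N6 bears the formal positive charge and is joined to C3 by a single bond. C3 is a methylene end with two hydrogens, and it bears the formal negative charge. The two ends of this chain, C4 and C3, carry hydrogen alone and no substituent. The nitrile `COC[C:9]#[N:7]` brings its cyano group, in which C9 is joined to N7 by a triple bond. N7 is a terminal atom and carries no group. C9 bears a methoxymethyl group: an unlabelled methylene carbon links C9 to the oxygen of a methoxy group. This is the one substituent on any of the four atoms that take up new bonds. Two bonds form in this step, and none breaks as drawn. C4-C9 is a new bond between the hydrogen-bearing carbon end of the ylide and the cyano carbon. C3-N7 is a new bond between the methylene end of the ylide and the cyano nitrogen. C9-N7 is a triple bond in the nitrile and a double bond in the product. N6 is joined to C4 by a double bond in the product, and the two formal charges of the ylide are gone. The product `COC[C:9]1=[N:7][CH2:3][N:6]=[CH:4]1` is a neutral molecule that holds a five-membered ring. Its ring runs from C9 to N7, on to C3, on to N6, on to C4 and back to C9. C3 stands there as a methylene group between the nitrogens N7 and N6. C4 still carries its one hydrogen, and C9 carries the methoxymethyl group outside the ring. How far a bond has come means the share that it has made of its change in Wiberg bond order between the path's two ends; energies are electronic, at B3LYP-D3(BJ)/def2-SVP, in the gas phase, counted from the complex of the two partners. 9.0 kcal/mol is the barrier, -55.3 kcal/mol the reaction energy. The saddle point has C4-C9 at 2.23 Å (bond order 0.29) and C3-N7 at 2.33 Å (bond order 0.23). There the two forming bonds have come 24% of their way on the mean; in its class, 32 steps computed alike, the median is 23% and eight of ten lie between 18% and 24%: this step lies at the upper edge of that span, within a point of its end. Cut in two at their median reaction energy, -57.0 kcal/mol, these steps part so: the more downhill half has its saddle points at a median of 22%, the other half at 24%: in this class the bonds have come less far at the saddle points of the more downhill steps; this step is of the less downhill half. Over 154 classes computed alike the classes' saddle points lie at a median of 26% in the most downhill third of the classes, by their median reaction energies (-108.0 kcal/mol to -35.0 kcal/mol), of 39% in the middle third and of 51% in the third at the uphill end (-10.0 kcal/mol to +38.3 kcal/mol); this step's class, at -57.0 kcal/mol, stands in the first third; for related steps textbooks know this direction, the more downhill the earlier the saddle point, as the Hammond postulate. Within 5 points of the median of this step's class: there lie eight of ten or more of its steps, and so much a next step of the class has to allow for; less far the more downhill that next step is.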